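A: In `CC(C)[C:2]([N:6](C)[CH2:5][CH:4]=[CH2:1])=[CH2:7]>>CC(C)/[C:2](=[N:6]/C)[CH2:7][CH2:1][CH:4]=[CH2:5]` the bond C7-C1 forms and the bond N6-C5 breaks.

B: Where do those four atoms stand in the reactant?

A: N6 carries a methyl group and two carbon arms. One arm is C2, which bears the isopropyl group and is double-bonded to the methylene end C7. The other arm is the allyl chain: C5 is joined to C4, and C4 is double-bonded to the methylene end C1.

B: So the two methylene ends C7 and C1 join up. What becomes of the double bonds?

A: C7-C2 drops to a single bond and C4-C1 drops to a single bond. C2-N6 rises to a double bond and C5-C4 rises to a double bond.

B: What does the product look like as drawn?

A: It is an imine. C2 keeps the isopropyl group and is double-bonded to N6, which keeps its methyl group. From C2 runs an open chain through C7, C1 and C4 to C5, and C5 is now the methylene end of a terminal alkene.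

B: Does any bond to hydrogen change, or any bond to the methyl or isopropyl groups?

A: None of them does. Neither structure bears a formal charge, and the reactant and the product are both open chains as drawn.

B: Which atoms take part, then?

A: Six: C7, C2, N6, C5, C4 and C1. All the changes happen in the same step, and at the saddle point these reacting atoms form a ring of six atoms, a boat.

B: How high is the barrier to that boat?

A: Energies are electronic, at B3LYP-D3(BJ)/def2-SVP; the barrier is counted from the minimum at the reactant end of the path; each number in a solvent rests on single points at the gas-phase geometries and is set against the gas phase; 0.5 kcal/mol or less counts as about the same. The calculation finds a barrier of 41.0 kcal/mol in the gas phase for this step.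

B: In the conductor-like model acetonitrile lowers the barrier by 0.6 kcal/mol and toluene lowers it by 0.3 kcal/mol: the second counts as about the same as in the gas phase.

A: In SMD acetonitrile lowers the barrier by 0.5 kcal/mol and toluene lowers it by 0.1 kcal/mol: both count as about the same as in the gas phase.

B: For each solvent the two continuum models, the conductor-like one and SMD, give barriers within 0.5 kcal/mol of each other.

A: By charge is meant the IAO charge.

B: The labelled atoms are C1, C4 and C5 of the allyl chain, N6 with its methyl group, and C2 and C7 of the enamine double bond; C7-C1 forms, N6-C5 breaks, C2-N6 rises to a double bond, C5-C4 rises to a double bond, C7-C2 drops to a single bond and C4-C1 drops to a single bond.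

A: Signs aside, the labelled atoms bear about as much charge at the transition state as at the reactant end of the path. Of every 100 steps computed alike whose labelled atoms bear about as much charge, signs aside, at the transition state, acetonitrile in the conductor-like model lowers the barrier in 51, leaves it about the same in 33 and raises it in 16: this step is one of the 51 with the lower barrier; in SMD acetonitrile leaves this step's barrier about the same.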